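`N#Cc1ccc(-c2cnc[c:1]([N:9]=[N+:3]=[N-:5])[n:2]2)cc1`

I start with the groups. C1 sits in a six-membered ring with two ring nitrogens, and it carries the azide group through N9, then N3 and N5 along the chain. N2 is the ring nitrogen next to C1. Its other neighbour is the ring carbon that bears the phenyl ring with the cyano group. Now the step itself: `N#Cc1ccc(-c2cnc[c:1]([N:9]=[N+:3]=[N-:5])[n:2]2)cc1>>N#Cc1ccc(-c2cnc[c:1]3[n:9][n:3][n:5][n:2]23)cc1`. As drawn, from left to right, this step is an azide-tetrazole ring closure. N2-N5 forms, and the product holds a five-membered ring of C1, N9, N3, N5 and N2.

Next I fix the geometries. The saddle point and the minima on both sides were optimised at B3LYP-D3(BJ)/def2-SVP, and every other level here is a single point on those geometries. Two questions stand open. How high is the barrier at each level? How far does each number differ from the one at the geometry's own level?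

Unless something else is named, barriers are counted from the reactant at its lowest located minimum and given in electronic energy, in the gas phase, at B3LYP-D3(BJ)/def2-SVP. I begin where the geometries were found, and the calculation gives a 22.0 kcal/mol barrier in electronic energy above the reactant at its lowest located minimum at B3LYP-D3(BJ)/def2-SVP in the gas phase. The two ends of the step come with a 5.2 kcal/mol reaction energy in electronic energy between the reactant and the product, each at its lowest located minimum at B3LYP-D3(BJ)/def2-SVP in the gas phase.

Now I take the level that shares the basis set of the geometries. It yields a 23.1 kcal/mol barrier in electronic energy above the reactant at its lowest located minimum at B3LYP/def2-SVP//B3LYP-D3(BJ)/def2-SVP in the gas phase. Its two minima are separated by a 6.5 kcal/mol reaction energy in electronic energy between the reactant and the product, each at its lowest located minimum at B3LYP/def2-SVP//B3LYP-D3(BJ)/def2-SVP in the gas phase.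

I turn to a second basis set. This step then has a 21.3 kcal/mol barrier in electronic energy above the reactant at its lowest located minimum at B3LYP-D3(BJ)/def2-TZVP//B3LYP-D3(BJ)/def2-SVP in the gas phase. For the two ends I note a 4.7 kcal/mol reaction energy in electronic energy between the reactant and the product, each at its lowest located minimum at B3LYP-D3(BJ)/def2-TZVP//B3LYP-D3(BJ)/def2-SVP in the gas phase. With B3LYP-D3(BJ)/def2-SVP as the reference, B3LYP-D3(BJ)/def2-TZVP//B3LYP-D3(BJ)/def2-SVP moves the barrier, counted from the reactant at its lowest located minimum, by no more than 0.7 kcal/mol, in electronic energy in the gas phase: the two values count as about the same.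

Another functional comes next, with one basis set and then another. The computed saddle point lies at a 23.1 kcal/mol barrier in electronic energy above the reactant at its lowest located minimum at M06-2X/6-311+G(d,p)//B3LYP-D3(BJ)/def2-SVP in the gas phase. The ends of the step stand at a 0.8 kcal/mol reaction energy in electronic energy between the reactant and the product, each at its lowest located minimum at M06-2X/6-311+G(d,p)//B3LYP-D3(BJ)/def2-SVP in the gas phase. With B3LYP-D3(BJ)/def2-SVP as the reference, M06-2X/6-311+G(d,p)//B3LYP-D3(BJ)/def2-SVP gives a barrier, counted from the reactant at its lowest located minimum, that is 1.1 kcal/mol higher, in electronic energy in the gas phase.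

With the other basis set, I get a 24.3 kcal/mol barrier in electronic energy above the reactant at its lowest located minimum at M06-2X/def2-TZVP//B3LYP-D3(BJ)/def2-SVP in the gas phase. The two minima come out with a 1.4 kcal/mol reaction energy in electronic energy between the reactant and the product, each at its lowest located minimum at M06-2X/def2-TZVP//B3LYP-D3(BJ)/def2-SVP in the gas phase. With B3LYP-D3(BJ)/def2-SVP as the reference, M06-2X/def2-TZVP//B3LYP-D3(BJ)/def2-SVP gives a barrier, counted from the reactant at its lowest located minimum, that is 2.3 kcal/mol higher, in electronic energy in the gas phase.

One functional remains. The calculation has a 21.1 kcal/mol barrier in electronic energy above the reactant at its lowest located minimum at ωB97M-V/def2-TZVP//B3LYP-D3(BJ)/def2-SVP in the gas phase. For reactant and product I write down a -0.8 kcal/mol reaction energy in electronic energy between the reactant and the product, each at its lowest located minimum at ωB97M-V/def2-TZVP//B3LYP-D3(BJ)/def2-SVP in the gas phase. With B3LYP-D3(BJ)/def2-SVP as the reference, ωB97M-V/def2-TZVP//B3LYP-D3(BJ)/def2-SVP moves the barrier, counted from the reactant at its lowest located minimum, by no more than 0.9 kcal/mol, in electronic energy in the gas phase: the two values count as about the same.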